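Bonds to make and break, by label, read off this drawing: `CCOC(=O)[C:3](/[CH:5]=[N:4]/C)=[N+:8]=[N-:2]>>CCOC(=O)[c:3]1[cH:5][n:4](C)[n:2][n:8]1`. As drawn, from left to right, this step is a ring closure of an alpha-diazoimine to a 1,2,3-triazole. N4-N2 is the one new bond, and the drawing has no bond that breaks. Left side, note to self: an open chain. C3 is the diazo carbon. It carries N8, which carries the terminal N2, and the drawing puts a formal plus charge on N8 and a formal minus charge on N2. C3 also holds the ethyl ester group through its carbonyl carbon and is singly bonded to C5. C5 is an imine carbon with one hydrogen, doubly bonded to N4, and N4 carries a methyl group. Right side: a neutral five-membered ring of two carbons and three nitrogens, running C3, C5, N4, N2, N8 and back to C3. The formal charges are gone. Drawing the ring with localised bonds, C5-C3 rises to a double bond, and N4-C5 and C3-N8 each drop to a single bond. The new bond joins the methylated nitrogen N4 to N2, which carries no substituent on either side. N4 has three neighbours in the product: C5, N2 and the methyl carbon. The energies are electronic, in the gas phase; each reaction energy is taken between the reactant and the product, each at its lowest located minimum; both levels are run on one set of geometries, from B3LYP-D3(BJ)/def2-SVP. This step's reaction energy is -17.3 kcal/mol at B3LYP-D3(BJ)/def2-SVP and -15.2 kcal/mol at B3LYP-D3(BJ)/def2-TZVP; that is a shift of +2.1 kcal/mol. Over 92 counted steps of this class, the same change of level shifts the reaction energy by +2.3 kcal/mol in the median, by +1.9 kcal/mol to +2.8 kcal/mol in eight of ten; this step is among those counted and lies inside that span. Given a further step of the class, the estimate of the reaction energy at B3LYP-D3(BJ)/def2-TZVP is the value at B3LYP-D3(BJ)/def2-SVP plus 2.3 kcal/mol, usually to within 0.5 kcal/mol, as far as that span reaches from the median; it is the shift's spread that the margin measures: how near either level comes to the true value is another matter. Worked on this step, -17.3 kcal/mol plus 2.3 kcal/mol makes -15.0 kcal/mol; the value computed at B3LYP-D3(BJ)/def2-TZVP is -15.2 kcal/mol; the two values lie 0.2 kcal/mol apart, inside the margin.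

How often such an estimate holds was counted on some computed cases of the class; for further cases it may hold less often.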